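`C[c:7]1[n:8][n:1][n:4](-c2cccc(-c3cccc(Cl)c3)c2)[n:2]1`

C7-N8 and N4-N1, and with them C7-N2 and N1-N8: what has to become of each of these bonds? Here is the reaction as drawn: `C[c:7]1[n:8][n:1][n:4](-c2cccc(-c3cccc(Cl)c3)c2)[n:2]1>>C[C:7]#[N+:2][N-:4]c1cccc(-c2cccc(Cl)c2)c1.[N:8]#[N:1]`. The step drawn here, read from left to right, is a loss of dinitrogen from a 2,5-disubstituted tetrazole to a nitrile imine.

What do you have on the left of the arrow? You have a five-membered ring of one carbon and four nitrogens, and you can walk round it atom by atom: C7, N8, N1, N4, N2, and back to C7. Two of those ring atoms carry substituents. C7 bears a methyl group. N4 bears an aryl group: a phenyl ring with a second phenyl ring meta to the ring nitrogen, and that second ring has a chlorine meta to the bond between the two rings. N8, N1 and N2 carry no substituent.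

And on the right of the arrow? You see two molecules from one. Which atoms leave the ring? Look at the second product: N8 and N1 make up the dinitrogen, and they are neighbours in the ring. To set this pair free, two ring bonds must break: C7-N8 on one side of the pair and N4-N1 on the other. N1-N8 stays, and in dinitrogen it is drawn as a triple bond. What remains of the ring is an open chain of three atoms, C7, N2 and N4. In that chain C7-N2 is drawn as a triple bond, with a positive formal charge on N2 and a negative formal charge on N4. C7 still bears its methyl group, and N4 its aryl group.

Both barriers are electronic energies in the gas phase, counted from the reactant at its lowest located minimum, on geometries from B3LYP-D3(BJ)/def2-SVP. The barrier of this step: 38.9 kcal/mol at B3LYP/def2-SVP; 39.0 kcal/mol at B3LYP-D3(BJ)/def2-SVP; the move, +0.1 kcal/mol. In its class, 171 steps computed alike, the same change comes to -0.1 kcal/mol in the median and to between -0.6 kcal/mol and +0.2 kcal/mol in eight of ten: this step lies inside that span. Between B3LYP/def2-SVP and B3LYP-D3(BJ)/def2-SVP the class's median move is small, -0.1 kcal/mol: on a next step of this class computed alike it is the allowance that counts: 0.5 kcal/mol around the barrier at B3LYP/def2-SVP with the median added, as in eight of ten or more of these steps. For this step the sum is 38.8 kcal/mol and the barrier at B3LYP-D3(BJ)/def2-SVP 39.0 kcal/mol: 0.2 kcal/mol apart, within the allowance; with nothing added the two barriers lie 0.1 kcal/mol apart; this step is itself among the 171 steps counted.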